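Start with what the drawn structures settle. The partner common to both reactions is `C[C:8](C)=[S+:4][O-:2]`, with two methyl groups on C8, a double bond from C8 to a positive sulfur S4, and a negative oxygen O2 on that sulfur. It meets a terminal alkyne, either `[CH:5]#[C:6]C(F)F` or `[CH:5]#[C:6]c1ccc([N+](=O)[O-])cc1`. In the product C8-C5 and O2-C6 are new bonds, and a ring of five atoms closes through C8, S4, O2, C6 and C5. C6 bears the one group that differs: difluoromethyl in one member, 4-nitrophenyl in the other. The change sits directly on an atom that gains a bond, and C5, the neighbour of C6, gains a bond as well.

What should one group do that the other does not? The forecaster reasoned that the barrier would be governed by the height of the empty orbital of the alkyne and by how well the group on C6 could stabilize charge there. A nitro group conjugated through the ring with the triple bond should pull that orbital down and spread charge over the aryl system. The difluoromethyl group was expected to act by induction alone and to offer no conjugation. The forecaster concluded that the 4-nitrophenyl member would have the lower barrier, and it guessed a size for the gap.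

What follows is electronic energy at ωB97M-V/def2-TZVP on geometries from B3LYP-D3(BJ)/def2-SVP in the gas phase wherever nothing else is named, with each barrier counted from the separated molecules. The blind forecast that the 4-nitrophenyl member would have the lower barrier does not hold: the barrier in electronic energy above the separated molecules at ωB97M-V/def2-TZVP//B3LYP-D3(BJ)/def2-SVP in the gas phase for the 4-nitrophenyl member, 22.8 kcal/mol, is higher than that for the difluoromethyl member, 21.0 kcal/mol. On the size of the margin, the blind forecast of 2.5 kcal/mol for the gap by which the 4-nitrophenyl member would lie below the other, both barriers taken in electronic energy above the separated molecules at ωB97M-V/def2-TZVP//B3LYP-D3(BJ)/def2-SVP in the gas phase, came out 4.3 kcal/mol too large. In the calculation, the barrier in electronic energy above the separated molecules at ωB97M-V/def2-TZVP//B3LYP-D3(BJ)/def2-SVP in the gas phase of the difluoromethyl member lies 1.8 kcal/mol below that of the 4-nitrophenyl member.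

Is one energy difference enough to say what the group does at the transition state? Each member's bonds have to be looked at. The bond orders are of Wiberg's kind, in the IAO basis and the charges are IAO charges, at B3LYP-D3(BJ)/def2-SVP. The group stands on C6. The bond to ask about next is O2-C6, the new bond at that atom. How far has it come in each member? The share of its change in bond order that O2-C6 has made at the transition state of the difluoromethyl member, 26%, is larger than that at the transition state of the 4-nitrophenyl member, 17%. What of the other new bond, at the terminal carbon C5? The share of its change in bond order that C8-C5 has made at the transition state of the difluoromethyl member, 35%, is smaller than that at the transition state of the 4-nitrophenyl member, 43%. Within the 4-nitrophenyl member, which of the two stands further on? At the transition state of the 4-nitrophenyl member, C8-C5 is further along than O2-C6. And where do the two transition states stand on the path as a whole? The transition state is early in both members.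

Charge is the next thing to check, on the atoms of the bond at C6. In the difluoromethyl member the calculation shows C6 with a charge of 0.01 e at the transition state of the difluoromethyl member and O2 with a charge of -0.71 e. The 4-nitrophenyl member has C6 with a charge of 0.03 e at the transition state of the 4-nitrophenyl member and O2 with a charge of -0.73 e. For C8 and C5, the atoms of the other new bond, the two members are about the same in the charge on C8 and the charge on C5, all at the transition state.

Where does the step end once both bonds are made? The reaction energy in electronic energy between the separate, relaxed molecules of the two sides at ωB97M-V/def2-TZVP//B3LYP-D3(BJ)/def2-SVP in the gas phase for the difluoromethyl member, -51.5 kcal/mol, is lower than that for the 4-nitrophenyl member, -49.0 kcal/mol. One question remains: how do the two barriers stand at the level used for the geometries? The barrier in electronic energy above the separated molecules at B3LYP-D3(BJ)/def2-SVP in the gas phase for the 4-nitrophenyl member, 11.9 kcal/mol, and that for the difluoromethyl member, 11.6 kcal/mol, are about the same.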